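`O=[C:4]1[CH:2]=[C:1](Cl)[C@H:6]1C1OCCO1`

The reactant is a cyclobutenone, a four-membered carbocycle with one ketone carbonyl and one ring double bond. The carbonyl carbon is C4. Its two ring neighbours are C2, a vinylic carbon with one hydrogen, and C6, a saturated carbon with one hydrogen and a dioxolane ring, attached through the carbon between that ring's two oxygen atoms. The chlorine atom sits on C1, the other vinylic carbon, which closes the ring by its bonds to C2 and C6. C6 is the one stereocentre of the reactant. Written with labels, the step is `O=[C:4]1[CH:2]=[C:1](Cl)[C@H:6]1C1OCCO1>>O=[C:4]=[CH:2]/[C:1](Cl)=[CH:6]/C1OCCO1`. On the right-hand side the ring is gone: C4 and C6 are no longer joined, and the chain runs from the ketene oxygen through C4, C2 and C1 to C6. C4-C6 breaks. C4-C2 rises to a double bond, so C4 carries two double bonds, one to oxygen and one to C2, and is the ketene carbon. C2-C1 drops to a single bond. C1-C6 rises to a double bond, so C1, still bearing chlorine, and C6, still bearing the dioxolane ring, are the two ends of a new alkene. C6 is a vinylic carbon in the product, with its one hydrogen, and the stereocentre is gone. All four changes lie on the four ring carbons, and each of these carbons takes part in two of them. The dioxolane ring and the chlorine atom are spectators as drawn: neither gains or loses a bond. Reactant and product are isomers, and one saddle point joins them. How high does it lie?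

Energies are electronic, at B3LYP-D3(BJ)/def2-SVP; the barrier is counted from the minimum at the reactant end of the path; each number in a solvent rests on single points at the gas-phase geometries and is set against the gas phase; 0.5 kcal/mol or less counts as about the same. The calculation finds a barrier of 24.7 kcal/mol in the gas phase for this ring opening. The conductor-like model raises the barrier by 0.9 kcal/mol in acetonitrile and raises it by 0.5 kcal/mol in toluene: the second counts as about the same as in the gas phase. SMD raises the barrier by 1.4 kcal/mol in acetonitrile and raises it by 1.1 kcal/mol in toluene. Between the conductor-like model and SMD the barrier differs most for toluene: by 0.6 kcal/mol, SMD's being the higher. By charge is meant the IAO charge. The labelled atoms are the ring carbons C1, C2, C4 and C6 of the reactant as drawn, where C4-C6 breaks, C4-C2 and C1-C6 rise to double bonds and C2-C1 drops to a single bond. The labelled atoms bear 0.20 e more charge, whatever its sign, at the transition state than at the reactant end of the path. Of every 100 steps computed alike whose labelled atoms bear over 0.10 e more charge, signs aside, at the transition state, acetonitrile in the conductor-like model lowers the barrier in 64, leaves it about the same in 21 and raises it in 15: this step is one of the 15 with the higher barrier; in SMD acetonitrile raises this step's barrier.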